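The trimethylsiloxy member: `C[Si](C)(C)O[C:8](C)(C)[C:3](=O)[N:2]=[N+:7]=[N-:5]>>C[Si](C)(C)O[C:8](C)(C)[N:2]=[C:3]=O.[N:7]#[N:5]`

The tert-butoxycarbonyl member: `CC(C)(C)OC(=O)[C:8](C)(C)[C:3](=O)[N:2]=[N+:7]=[N-:5]>>CC(C)(C)OC(=O)[C:8](C)(C)[N:2]=[C:3]=O.[N:7]#[N:5]`

One class holds both reactions shown: taken from left to right as drawn, either one is a Curtius rearrangement.

The two reactions differ in one group, the substituent on C8: the trimethylsiloxy member carries a trimethylsiloxy group there, and the tert-butoxycarbonyl member carries a tert-butoxycarbonyl group. On the left-hand side of each reaction stands one molecule, an acyl azide: C8 is bonded to the carbonyl carbon C3, C3 is bonded to N2, and N2 begins the chain of three nitrogen atoms N2, N7 and N5. On the right-hand side stand two molecules, an isocyanate and dinitrogen. In the isocyanate, C8 is bonded to N2, and N2 is bonded to C3, which carries the oxygen atom. The dinitrogen consists of N7 and N5.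

The bond changes are the same in both members. The right-hand side has the C8-N2 bond, which is absent on the left-hand side; the C8-C3 and N2-N7 bonds are gone. C3-N2, drawn single on the left, rises to a double bond, and N7-N5, drawn double on the left, is triple on the right.

The varied group stands directly on C8, an atom whose bonds change, on each side of both reactions. In the trimethylsiloxy member its oxygen atom is attached to C8, with the silicon beyond it; in the tert-butoxycarbonyl member its carbonyl carbon is attached to C8, with its two oxygen atoms and the tert-butyl part beyond it.

At neither level is a structure relaxed again: reactants and products stand as optimised at B3LYP-D3(BJ)/def2-SVP; two reaction energies within 1.0 kcal/mol of each other are too close to call; otherwise the more negative one is named as the lower; neither the kind of energy nor the medium changes: each number is an electronic reaction energy in the gas phase; one definition serves both members: right-hand side less left-hand side, taken between the separate, relaxed molecules of the two sides.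

At M06-2X/def2-TZVP the reaction energy of the trimethylsiloxy member is -57.9 kcal/mol and that of the tert-butoxycarbonyl member -54.7 kcal/mol, so that the trimethylsiloxy member lies 3.2 kcal/mol lower.

The trimethylsiloxy member has a reaction energy of -58.6 kcal/mol at ωB97M-V/def2-TZVP, the tert-butoxycarbonyl member one of -55.1 kcal/mol: the trimethylsiloxy member is lower in reaction energy by 3.5 kcal/mol.

Run the tert-butoxycarbonyl member's reaction forwards and the trimethylsiloxy member's backwards, on paper: the energy of that exchange is the tert-butoxycarbonyl member's reaction energy less the trimethylsiloxy member's.

The trimethylsiloxy member's reaction energy shifts by -0.7 kcal/mol between M06-2X/def2-TZVP and ωB97M-V/def2-TZVP; the tert-butoxycarbonyl member's shifts by -0.4 kcal/mol: the difference goes from +3.2 kcal/mol to +3.5 kcal/mol, a change of 0.3 kcal/mol.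

Within the class (297 counted pairs from 203 reactions), a pair's difference changes by a median of 0.1 kcal/mol, against 0.2 kcal/mol for a reaction energy alone, both as sizes; in eight pairs out of ten the change is 0.3 kcal/mol or less; 143 pairs can be ranked at M06-2X/def2-TZVP, and at ωB97M-V/def2-TZVP the ranking is unchanged in 138, reversed in none and lost, as too close, in 5; that count includes this pair.

If the pair is a new one of this class, the difference at ωB97M-V/def2-TZVP can be put equal to the one at M06-2X/def2-TZVP, a rule that is off by 0.3 kcal/mol or less eight times out of ten; the ranking is kept in 138 of 143 ranked pairs; the 0.1 kcal/mol of a difference compares with 0.2 kcal/mol for a reaction energy on its own: at least double; the accuracy of either level is not what these counts test.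

This pair's own difference changes by 0.3 kcal/mol between the two settings, within the rule's 0.3 kcal/mol; and the trimethylsiloxy member keeps the lower reaction energy from M06-2X/def2-TZVP to ωB97M-V/def2-TZVP.

How often such an estimate holds was counted on some computed cases of the class; for further cases it may hold less often.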